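In the reaction as drawn, `CC(=O)Oc1ccc([C:10]2=[CH:6][C:3](=[O:1])[C:2](=[O:8])[O:5]2)cc1>>CC(=O)Oc1ccc([C:10]([CH:6]=[C:3]=[O:1])=[O:5])cc1.[C-:2]#[O+:8]`, C10 bears a benzene ring with an acetoxy group in the para position, C6 next to it bears one hydrogen, and C2 and C3 each bear a carbonyl oxygen. As drawn, from left to right, this step is a loss of carbon monoxide from a furan-2,3-dione to an alpha-oxoketene. The reactant is built on a five-membered ring of four carbons and one oxygen. Within that ring, O5 links C10 to C2, C10 and C6 share a double bond, and the two carbonyl carbons are neighbours, with O8 on C2 and O1 on C3. The product side holds two molecules. The organic one is an open chain: C10 is a ketone carbon between the benzene ring and C6, with O5 as its carbonyl oxygen, and C3 is the ketene carbon, doubly bonded to both C6 and O1. The other molecule is carbon monoxide, made of C2 and O8 alone and drawn with a triple bond, a formal negative charge on C2 and a formal positive charge on O8. Two bonds break, O5-C2 and C2-C3, and both belong to C2. No bond forms between atoms that are apart in the reactant. O5-C10 rises to a double bond, and C6-C10 drops to a single bond. C3-C6 rises to a double bond. C2-O8 rises to a triple bond. Electronic energies in the gas phase are used throughout; both levels are run on one set of geometries, from B3LYP-D3(BJ)/def2-SVP; reaction energies are differences between the separate, relaxed molecules of the two sides. This step's reaction energy reads 22.6 kcal/mol at B3LYP-D3(BJ)/def2-SVP and 14.3 kcal/mol at ωB97M-V/def2-TZVP, a shift of -8.3 kcal/mol. Over 350 counted steps of this class, the median shift is -8.0 kcal/mol, with eight of ten between -8.7 kcal/mol and -6.3 kcal/mol; this step, one of those counted, lies inside that span. For a further step in this class, the reaction energy at ωB97M-V/def2-TZVP is estimated as the one at B3LYP-D3(BJ)/def2-SVP less 8.0 kcal/mol, give or take 1.7 kcal/mol, that span's farthest reach from its median; it is the shift's spread that the margin measures: how near either level comes to the true value is another matter. For this step the rule yields 22.6 kcal/mol less 8.0 kcal/mol, that is 14.6 kcal/mol; the calculation at ωB97M-V/def2-TZVP has 14.3 kcal/mol, 0.3 kcal/mol away, inside the margin.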